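Question: how high is the barrier when acetaldehyde adds across the conjugated ylide, and what does the transition state look like?

The forecaster saw only the two drawn reactants, the drawn product, the list of changing bonds, the level and the medium; it saw no energy, no length and no bond order from the calculation. The whole step reads `C[CH:6]=O.[NH2+]=[C-:5][CH:2]=[C:4]=[NH:8]>>[H]/[N:8]=[C:4]([C:6](C)=O)\[CH:2]=[CH:5]\N`. For the names used below, partner A is `[NH:8]=[C:4]=[CH:2][C-:5]=[NH2+]`, which bears C2, C4, C5 and N8, and partner B is `C[CH:6]=O`, which bears H6 and C6. From the drawing, C6-H6 breaks, C5-H6 forms and C6-C4 forms, and the reacting atoms H6, C5, C2, C4 and C6 close a ring of five at the saddle point. C5 carries a formal negative charge next to a positively charged nitrogen, and C4 is the middle carbon of a cumulated unit that ends in N8.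

The forecaster reasoned that the charged ylide would be very reactive, since it thought the carbanion only partly stabilised by its neighbour. It also expected the rearrangement to release much energy, because two new single bonds and a conjugated product would result. The forecaster judged the aldehyde hydrogen to be easy to pass on, and it expected the barrier to stay moderate for that reason. On geometry, the forecaster pictured both new bonds as partly made at the saddle point. It expected the new carbon-carbon contact to be the looser of the two, and it thought the hydrogen would sit roughly midway between its two carbons. The forecaster argued that the energy release should pull the saddle toward the reactants, but it reasoned that the shared hydrogen would offset this. Its guess for the position of the transition state was therefore central.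

Now the calculation, beginning with geometry. For the hydrogen's new bond the calculation gives a C5-H6 distance of 1.49 Å at the transition state; the forecast of 1.45 Å for C5-H6 is 0.04 Å shorter than the calculated value and counts as a hit. For the carbon-carbon contact it gives a C6-C4 distance of 2.31 Å; the forecast of 2.10 Å for C6-C4 is 0.21 Å shorter than the calculated value. The bond that the hydrogen leaves shows a C6-H6 distance of 1.29 Å, against a C6-H6 distance of 1.12 Å at the reactant end of the path. The saddle point has a single imaginary frequency of 1061i cm-1, and in that motion C6-H6 makes up 51% of the stretching of the three forming and breaking bonds in the imaginary mode, while C5-H6 makes up 47% of the stretching of the three forming and breaking bonds in the imaginary mode.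

How far have the bonds come? A word on definitions: charges are IAO charges and bond orders are Wiberg bond orders in the IAO basis, at B3LYP-D3(BJ)/def2-SVP. By this measure C5-H6 has made 38% of its change in bond order at the transition state, and C6-C4 has made 22% of its change in bond order. For the third bond, C6-H6 has made 41% of its change in bond order. Averaged, the three forming and breaking bonds have made 34% of their change in bond order on average. On the position of the saddle point: the blind forecast that the transition state would be central does not hold: this is an early transition state.

The energies remain. As convention, what follows is electronic energy at ωB97M-V/def2-TZVP on geometries from B3LYP-D3(BJ)/def2-SVP in the gas phase wherever nothing else is named, with each barrier counted from the complex of the two partners. The cost of reaching the saddle geometry can be split between the two molecules: the electronic distortion energy of partner A at B3LYP-D3(BJ)/def2-SVP in the gas phase, 23.0 kcal/mol, is larger than that of partner B, 11.5 kcal/mol. Against this cost the calculation sets an electronic interaction energy of -14.3 kcal/mol between the two distorted partners at the transition state at B3LYP-D3(BJ)/def2-SVP in the gas phase. The step as a whole has a reaction energy in electronic energy between the minima at the two ends of the path at ωB97M-V/def2-TZVP//B3LYP-D3(BJ)/def2-SVP in the gas phase that comes to -56.0 kcal/mol. For the height of the saddle point the calculation gives a barrier in electronic energy above the complex of the two partners at M06-2X/def2-TZVP//B3LYP-D3(BJ)/def2-SVP in the gas phase that comes to 38.1 kcal/mol. It also gives a barrier in electronic energy above the complex of the two partners at ωB97M-V/def2-TZVP//B3LYP-D3(BJ)/def2-SVP in the gas phase that comes to 39.1 kcal/mol. On the barrier: the blind forecast of 20.0 kcal/mol for the barrier in electronic energy above the complex of the two partners at ωB97M-V/def2-TZVP//B3LYP-D3(BJ)/def2-SVP in the gas phase lies 19.1 kcal/mol under the calculated value.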